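One ring atom is all that differs. The alkyne `C[C:6]#[C:4]c1ncco1` carries an oxazol-2-yl group on C4, and the alkyne `C[C:6]#[C:4]c1ccco1` carries a 2-furyl group there. Ring nitrogen in the oxazol-2-yl group, ring carbon at that position in the 2-furyl group. Everything else is identical. The partner is `CC(C)/[CH:3]=[S+:2]/[O-:1]` in both, and C6 bears a methyl group in both.

Now I place the change. C4 is an alkyne carbon, and C3-C4 forms in this step. That puts the group directly on an atom that gains a bond. O1-C6 is the other new bond, at the far end of the alkyne. I count two bonds forming. C3-S2 drops to a single bond, and C4-C6 goes from triple to double. The product ring holds five atoms: C3, S2, O1, C6 and C4.

My questions are settled now. What does the ring swap do to the barrier? Does C3-C4 respond at the transition state? Does O1-C6? What happens at C4 itself?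

I start with the energy. Barriers are counted from the complex of the two partners; unless something else is named they are given in electronic energy, in the gas phase, at ωB97M-V/def2-TZVP//B3LYP-D3(BJ)/def2-SVP. For this pair, from the 2-furyl member to the oxazol-2-yl member the barrier in electronic energy above the complex of the two partners at ωB97M-V/def2-TZVP//B3LYP-D3(BJ)/def2-SVP in the gas phase goes down by 2.3 kcal/mol, from 27.2 kcal/mol to 24.9 kcal/mol.

Next I open up each transition state. Charges are IAO charges and bond orders are Wiberg bond orders in the IAO basis, at B3LYP-D3(BJ)/def2-SVP. I take the oxazol-2-yl member, and C3-C4 is my bond to watch, with O1-C6 beside it. There, at the transition state of the oxazol-2-yl member, C3-C4 and O1-C6 are about equally far along. I turn to the 2-furyl member and ask the same thing. In the calculation, C3-C4 and O1-C6 are about equally far along at the transition state of the 2-furyl member. And where on the path do these saddle points stand? I note that the transition state is early in both members.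

Then I compare the two members atom by atom around the ring. The two members are about the same in the share of its change in bond order that C3-C4 has made, the share of its change in bond order that O1-C6 has made, the charge on C3, the charge on O1 and the charge on C6, all at the transition state.

That leaves C4, the atom holding the group. The charge on C4 at the transition state of the 2-furyl member, -0.13 e, is more positive than that at the transition state of the oxazol-2-yl member, -0.17 e.

Where does the step end? I look at the finished ring, with the group on C4 and a double bond between C4 and C6. For these products, the reaction energy in electronic energy between the minima at the two ends of the path at ωB97M-V/def2-TZVP//B3LYP-D3(BJ)/def2-SVP in the gas phase for the oxazol-2-yl member, -52.2 kcal/mol, is lower than that for the 2-furyl member, -47.7 kcal/mol.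

One last look at the barriers. The calculation also shows a barrier of 18.2 kcal/mol in electronic energy above the complex of the two partners at B3LYP-D3(BJ)/def2-SVP in the gas phase for the oxazol-2-yl member. Beside it stands a barrier of 20.3 kcal/mol in electronic energy above the complex of the two partners at B3LYP-D3(BJ)/def2-SVP in the gas phase for the 2-furyl member.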